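`CCOC(=O)[C:1]1=[CH:5][CH2:6][N:7]=[N:3][C@H:8]1C`

An ethyl ester group sits on C1 and a methyl group on C8 of the reactant `CCOC(=O)[C:1]1=[CH:5][CH2:6][N:7]=[N:3][C@H:8]1C`, and these two ring carbons are bonded to each other. C8 also bears one hydrogen and is a stereocentre as drawn, C5 bears one hydrogen, and C6 is a methylene carbon. The step as drawn is `CCOC(=O)[C:1]1=[CH:5][CH2:6][N:7]=[N:3][C@H:8]1C>>CCOC(=O)/[C:1]([CH:5]=[CH2:6])=[CH:8]\C.[N:7]#[N:3]`. As drawn, from left to right, this step is a retro-Diels-Alder loss of dinitrogen from a 3,6-dihydropyridazine to a diene. The reactant holds a six-membered ring of four carbons and two nitrogens, joined in the sequence C1, C5, C6, N7, N3, C8 and back to C1. It has two double bonds in the ring, C1-C5 between two carbons and N3-N7 between the two nitrogens. Each nitrogen has one carbon neighbour: N7 is bonded to the methylene carbon C6, and N3 to C8, the carbon with the methyl group. All six ring atoms are reacting atoms, while the ester group and the methyl group stand outside that set and keep their bonds to C1 and C8. Two bonds break, C6-N7 and C8-N3. C6-C5 rises to a double bond, and C1-C8 rises to a double bond. N3-N7 rises to a triple bond, and C5-C1 drops to a single bond. The ring is gone, and two molecules stand on the right: dinitrogen `N#N` and the open-chain diene `[CH2:6]=[CH:5]/[C:1](=[CH:8]/C)C(=O)OCC`. What is new in the diene is its pair of double bonds, linked through C5-C1, with a methylene end at C6. As drawn, the ester group and the methyl group stand on the same side of C1-C8, and C8 is a stereocentre no longer. Geometries from B3LYP-D3(BJ)/def2-SVP; on them electronic energies in the gas phase, barriers from the reactant at its lowest located minimum. At B3LYP-D3(BJ)/def2-SVP this step's barrier is 9.5 kcal/mol, at ωB97M-V/def2-TZVP 12.5 kcal/mol: a move by +3.0 kcal/mol. In its class, 326 steps computed alike, the same change comes to +3.3 kcal/mol in the median and to between +2.5 kcal/mol and +4.4 kcal/mol in eight of ten: this step lies inside that span. For a next step of this class computed alike: add the class's median to the barrier at B3LYP-D3(BJ)/def2-SVP and allow for 1.1 kcal/mol: so near the sum came to the barrier at ωB97M-V/def2-TZVP in eight of ten or more of these steps. Tried on this step: 12.8 kcal/mol expected, 12.5 kcal/mol found at ωB97M-V/def2-TZVP: off by 0.3 kcal/mol, inside the allowance.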